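I look at the drawing: `O=C1CC[N+:5](=[CH2:3])[N-:1]1.COC(=O)OC[C:6]#[CH:8]>>COC(=O)OC[C:6]1=[CH:8][CH2:3][N:5]2CCC(=O)[N:1]21`. On the left I see a five-membered ring with N1 and N5 side by side. N1 carries the negative charge and sits next to the ring carbonyl. N5 carries the positive charge. It holds C3, a methylene end, by a double bond. The other molecule is a terminal alkyne. C8 bears a hydrogen. C6 bears a methylene group, and that group leads through oxygen to a methyl carbonate. Two bonds must form: C3-C8 and N1-C6. C3-N5 drops to a single bond. In the product, C6 and C8 share a double bond. The product has two fused five-membered rings.

The step drawn here, read from left to right, is a 1,3-dipolar cycloaddition of an azomethine imine to an alkyne.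

What could someone say from these structures alone? The forecaster reasoned that the ring carbonyl would stabilize the dipole. It expected that stabilization to keep the barrier from being very low. The forecaster reasoned that an alkyne would give a less asynchronous step than a comparable alkene. It expected a slightly higher transition state for that reason. For the energy of the whole step, the forecaster reasoned that two pi bonds would give way to two new single bonds. It reasoned that the charge separation of the dipole would be quenched. It expected the lost delocalization of the dipole to offset part of that gain. It expected a strongly downhill step all the same.

Now I need energies. The setting, unless another is named: electronic energy, ωB97M-V/def2-TZVP//B3LYP-D3(BJ)/def2-SVP, the gas phase, with a barrier measured from the separated molecules.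

The calculation gives a barrier that comes to 4.8 kcal/mol above the separated molecules, in electronic energy at ωB97M-V/def2-TZVP//B3LYP-D3(BJ)/def2-SVP in the gas phase. On the height of the climb, the blind forecast of 17.0 kcal/mol for the barrier in electronic energy above the separated molecules at ωB97M-V/def2-TZVP//B3LYP-D3(BJ)/def2-SVP in the gas phase came out 12.2 kcal/mol too high.

I keep the same saddle point and change the kind of energy. Zero-point energy is the vibrational energy a molecule keeps even at absolute zero. Including it, I get a barrier that comes to 6.4 kcal/mol above the separated molecules, in electronic energy with zero-point energy at ωB97M-V/def2-TZVP//B3LYP-D3(BJ)/def2-SVP in the gas phase. Enthalpy comes next, with a barrier that comes to 5.6 kcal/mol above the separated molecules, in enthalpy at ωB97M-V/def2-TZVP//B3LYP-D3(BJ)/def2-SVP in the gas phase. Moving to free energy, I read a barrier that comes to 21.0 kcal/mol above the separated molecules, in free energy (harmonic, 1 atm) at ωB97M-V/def2-TZVP//B3LYP-D3(BJ)/def2-SVP in the gas phase. Treating the low modes separately brings a barrier that comes to 20.8 kcal/mol above the separated molecules, in free energy (low modes after Grimme, 1 atm) at ωB97M-V/def2-TZVP//B3LYP-D3(BJ)/def2-SVP in the gas phase. The change of standard state brings a barrier that comes to 19.1 kcal/mol above the separated molecules, in free energy (harmonic, 1 M) at ωB97M-V/def2-TZVP//B3LYP-D3(BJ)/def2-SVP in the gas phase. With both changes I land on a barrier that comes to 18.9 kcal/mol above the separated molecules, in free energy (low modes after Grimme, 1 M) at ωB97M-V/def2-TZVP//B3LYP-D3(BJ)/def2-SVP in the gas phase.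

Now the end of the path. The step ends with a -51.4 kcal/mol reaction energy between the minima at the two ends of the path, in electronic energy at ωB97M-V/def2-TZVP//B3LYP-D3(BJ)/def2-SVP in the gas phase. The geometry method gives a -51.4 kcal/mol reaction energy between the minima at the two ends of the path, in electronic energy at B3LYP-D3(BJ)/def2-SVP in the gas phase. I also note a -61.3 kcal/mol reaction energy between the separate, relaxed molecules of the two sides, in electronic energy at ωB97M-V/def2-TZVP//B3LYP-D3(BJ)/def2-SVP in the gas phase. The blind forecast of -52.0 kcal/mol for the reaction energy in electronic energy between the separate, relaxed molecules of the two sides at ωB97M-V/def2-TZVP//B3LYP-D3(BJ)/def2-SVP in the gas phase came out 9.3 kcal/mol too high.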